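`CC(C)(C)[C@:4]1(C)[CH:6]=[CH:8][O:7]1>>CC(C)(C)/[C:4](C)=[CH:6]/[CH:8]=[O:7]`

`COc1cccc([C@@:4]2(C)[CH:6]=[CH:8][O:7]2)c1>>COc1cccc(/[C:4](C)=[CH:6]/[CH:8]=[O:7])c1`

Taken from left to right as drawn, the one reaction is a four-electron ring opening of a 2H-oxete and so is the other.

The single change between the two reactions lies on C4: the tert-butyl member carries a tert-butyl group on that atom, the 3-methoxyphenyl member a 3-methoxyphenyl group. On the left-hand side of each reaction stands a four-membered ring of three carbons and one oxygen. Its atoms run C4, C6, C8, O7 and back to C4, with a methyl group also on C4 and a double bond between C6 and C8. On the right-hand side stands an open chain that ends in an aldehyde group, with C8 as the aldehyde carbon and O7 as its oxygen. Between the two sides, O7-C4 breaks and the ring opens. C8-C6 drops to a single bond. C6-C4 rises to a double bond, and O7-C8 rises to a double bond. The changed group stands directly on C4 on both sides: on the left-hand side C4 is the ring atom that holds O7-C4, on the right-hand side it is one end of the double bond C6-C4. In the 3-methoxyphenyl member, C4 is bonded to a carbon of the benzene ring, and the methoxy group stands at the meta position of that ring, away from the atoms whose bonds change.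

Lower means further towards the negative; at 1.0 kcal/mol or less apart, two reaction energies are too close to call; the same structures, optimised at B3LYP-D3(BJ)/def2-SVP, are used for both kinds of energy, and the harmonic frequencies come from that level; for both members the reaction energy is taken between the reactant and the product, each at its lowest located minimum, right-hand side less left-hand side; the four reaction energies are computed at B3LYP-D3(BJ)/def2-SVP for the gas phase; the conditions behind a free energy are an ideal gas at 1 atm for each molecule, and 298.15 K.

The tert-butyl member's reaction energy in electronic energy amounts to -25.8 kcal/mol, the 3-methoxyphenyl member's to -29.3 kcal/mol: a difference of 3.5 kcal/mol, and the 3-methoxyphenyl member lies lower.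

Taken in free energy, the reaction energy is -27.2 kcal/mol in the tert-butyl member's case and -30.1 kcal/mol in the 3-methoxyphenyl member's: the 3-methoxyphenyl member is lower in reaction energy by 2.9 kcal/mol.

The difference, the 3-methoxyphenyl member's reaction energy less the tert-butyl member's, is itself a reaction energy: that of a formal exchange, the 3-methoxyphenyl member's reaction run forwards and the tert-butyl member's run backwards.

The step from electronic energy to free energy changes the reaction energy of the tert-butyl member by -1.4 kcal/mol and that of the 3-methoxyphenyl member by -0.8 kcal/mol: the difference goes from -3.5 kcal/mol to -2.9 kcal/mol, a change of 0.6 kcal/mol.

For 368 pairs from 264 reactions of the class, one reaction energy shifts by 1.4 kcal/mol and a pair's difference by 0.4 kcal/mol (median sizes); in eight pairs out of ten the difference changes by 0.7 kcal/mol at most; a lower member can be named in electronic energy in 303 pairs: in free energy the same member is lower in 290, the other in none, and the call is too close in 13; this pair was itself counted.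

For one more pair from the class, the difference in free energy can be put equal to the one in electronic energy, a rule that is off by 0.7 kcal/mol or less eight times out of ten; in 290 of the 303 ranked pairs the lower member stays the same; single reaction energies are shifted at least twice as much, 1.4 kcal/mol against 0.4 kcal/mol in the median; what is measured is the change of the kind of energy, not the error of the harmonic treatment.

For this pair the rule is off by 0.6 kcal/mol, a miss within the 0.7 kcal/mol that covers eight pairs in ten; and the 3-methoxyphenyl member keeps the lower reaction energy from electronic energy to free energy.

How often such an estimate holds was counted on some computed cases of the class; for further cases it may hold less often.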